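Question: for the addition of `C#[N+][CH2-]` to `CN(C)/C=C/C#N`, how high is the barrier, and by how much does that number differ among the levels applied to one set of optimised structures?

Answer. Begin with the drawn structures, `[CH:1]#[N+:8][CH2-:3].CN(C)/[CH:9]=[CH:2]/C#N>>CN(C)[C@H:9]1[CH2:3][N:8]=[CH:1][C@@H:2]1C#N`. The first molecule is a chain of three heavy atoms: C1, a terminal carbon with one hydrogen, is triply bonded to N8, which carries the formal positive charge, and N8 is bonded to C3, a methylene carbon with the formal negative charge. The second molecule is an alkene, C9 and C2, with a dimethylamino group on C9 and a cyano group on C2, placed on opposite sides of the double bond. In the product `CN(C)[C@H:9]1[CH2:3][N:8]=[CH:1][C@@H:2]1C#N` the atoms C1, C2, C9, C3 and N8 make up a five-membered ring. Two new bonds close it: C1-C2 forms and C3-C9 forms. The cyano-bearing carbon is thus joined to the terminal carbon C1, and the amino-bearing carbon to the methylene carbon C3. The bond C2-C9 drops to a single bond. C1 and N8 are drawn with a double bond in the ring, and C9 and C2 have become stereocentres.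

What remains open is a matter of energy. How high does the saddle point lie? How much energy is set free on ring closure? What does each further level make of the barrier?

First the convention: barriers are counted from the separated molecules; unless something else is named they are given in electronic energy, in the gas phase, at B3LYP-D3(BJ)/def2-SVP. The saddle point and the minima on both sides were optimised there, and every other level is a single point on those structures. At the geometry's own level the calculation finds a 9.9 kcal/mol barrier in electronic energy above the separated molecules at B3LYP-D3(BJ)/def2-SVP in the gas phase. Ring closure comes with a -54.2 kcal/mol reaction energy in electronic energy between the separate, relaxed molecules of the two sides at B3LYP-D3(BJ)/def2-SVP in the gas phase.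

Now the other levels, the small basis sets at the start. Computed with the related level, the step has a 15.5 kcal/mol barrier in electronic energy above the separated molecules at B3LYP/6-31G(d)//B3LYP-D3(BJ)/def2-SVP in the gas phase; going from B3LYP-D3(BJ)/def2-SVP to B3LYP/6-31G(d)//B3LYP-D3(BJ)/def2-SVP, in electronic energy in the gas phase, raises the barrier, counted from the separated molecules, by 5.6 kcal/mol. The next level yields an 8.9 kcal/mol barrier in electronic energy above the separated molecules at PBE0-D3(BJ)/def2-SVP//B3LYP-D3(BJ)/def2-SVP in the gas phase; going from B3LYP-D3(BJ)/def2-SVP to PBE0-D3(BJ)/def2-SVP//B3LYP-D3(BJ)/def2-SVP, in electronic energy in the gas phase, moves the barrier, counted from the separated molecules, by 1.0 kcal/mol, which counts as about the same.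

Then come the three levels with the triple-zeta basis set. One of them assigns the step a 12.3 kcal/mol barrier in electronic energy above the separated molecules at M06-2X/def2-TZVP//B3LYP-D3(BJ)/def2-SVP in the gas phase, and going from B3LYP-D3(BJ)/def2-SVP to M06-2X/def2-TZVP//B3LYP-D3(BJ)/def2-SVP, in electronic energy in the gas phase, raises the barrier, counted from the separated molecules, by 2.4 kcal/mol. As for the remaining two, going from B3LYP-D3(BJ)/def2-SVP to ωB97X-D/def2-TZVP//B3LYP-D3(BJ)/def2-SVP, in electronic energy in the gas phase, raises the barrier, counted from the separated molecules, by 3.7 kcal/mol, and going from B3LYP-D3(BJ)/def2-SVP to ωB97M-V/def2-TZVP//B3LYP-D3(BJ)/def2-SVP, in electronic energy in the gas phase, raises the barrier, counted from the separated molecules, by 2.1 kcal/mol. Outside that comparison, ωB97M-V/def2-TZVP, which benchmarks usually find more accurate, gives this step a reaction energy of -63.4 kcal/mol on the same geometries.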